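Bonds to sort out: in `C[C@@H:8]1[CH:1]=[C:3](C(F)(F)F)[CH2:2][C:9](=O)[O:7]1>>C/[CH:8]=[CH:1]/[C:3](C(F)(F)F)=[CH2:2].O=[C:9]=[O:7]`, C2-C9 breaks and C8-O7 breaks. C2-C3 rises to a double bond, C1-C8 rises to a double bond, and O7-C9 rises to a double bond. C3-C1 drops to a single bond. That makes two breaks and four changes of order, and I find no bond forming between atoms that were apart. I check this against the ring. The ring as drawn has six atoms: O7, C8, C1, C3, C2 and C9. C8 carries the methyl group, C3 carries the trifluoromethyl group, and C9 carries the carbonyl oxygen besides O7. With both breaks the ring is gone: C9 leaves with its two oxygens, and the four carbons C8, C1, C3 and C2 stay in one chain. As drawn, from left to right, this step is a retro-hetero-Diels-Alder loss of carbon dioxide from a 3,6-dihydro-2-pyranone to a diene.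

I settle the geometry next. The saddle point and the minima on both sides were optimised at B3LYP-D3(BJ)/def2-SVP. Every other level is a single point on those geometries. Now my questions. How high is this saddle point above the reactant? How far does that number differ from level to level? And what does the step cost between the separate molecules?

For the counting, barriers are counted from the reactant at its lowest located minimum; unless something else is named they are given in electronic energy, in the gas phase, at B3LYP-D3(BJ)/def2-SVP. The calculation arrives at a barrier of 38.8 kcal/mol in electronic energy above the reactant at its lowest located minimum at B3LYP-D3(BJ)/def2-SVP in the gas phase. That number is my reference. Now I go through the single points, one level at a time, on those same geometries. The round opens with a barrier of 38.6 kcal/mol in electronic energy above the reactant at its lowest located minimum at B3LYP/6-31G(d)//B3LYP-D3(BJ)/def2-SVP in the gas phase. Next comes a barrier of 44.0 kcal/mol in electronic energy above the reactant at its lowest located minimum at PBE0-D3(BJ)/def2-SVP//B3LYP-D3(BJ)/def2-SVP in the gas phase. One basis set on, I write down a barrier of 41.7 kcal/mol in electronic energy above the reactant at its lowest located minimum at PBE0-D3(BJ)/def2-TZVP//B3LYP-D3(BJ)/def2-SVP in the gas phase. Two more levels remain. One of them yields a barrier of 43.8 kcal/mol in electronic energy above the reactant at its lowest located minimum at ωB97X-D/def2-TZVP//B3LYP-D3(BJ)/def2-SVP in the gas phase. The other yields a barrier of 45.0 kcal/mol in electronic energy above the reactant at its lowest located minimum at ωB97M-V/def2-TZVP//B3LYP-D3(BJ)/def2-SVP in the gas phase.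

Now the reactant against the diene and carbon dioxide. My reference here is a 3.6 kcal/mol reaction energy in electronic energy between the separate, relaxed molecules of the two sides at B3LYP-D3(BJ)/def2-SVP in the gas phase. In the same order I note a -0.3 kcal/mol reaction energy in electronic energy between the separate, relaxed molecules of the two sides at B3LYP/6-31G(d)//B3LYP-D3(BJ)/def2-SVP in the gas phase, and then a 10.5 kcal/mol reaction energy in electronic energy between the separate, relaxed molecules of the two sides at PBE0-D3(BJ)/def2-SVP//B3LYP-D3(BJ)/def2-SVP in the gas phase. Beside them I place a 5.7 kcal/mol reaction energy in electronic energy between the separate, relaxed molecules of the two sides at PBE0-D3(BJ)/def2-TZVP//B3LYP-D3(BJ)/def2-SVP in the gas phase, and then a 1.6 kcal/mol reaction energy in electronic energy between the separate, relaxed molecules of the two sides at ωB97X-D/def2-TZVP//B3LYP-D3(BJ)/def2-SVP in the gas phase. The round closes with a 3.4 kcal/mol reaction energy in electronic energy between the separate, relaxed molecules of the two sides at ωB97M-V/def2-TZVP//B3LYP-D3(BJ)/def2-SVP in the gas phase.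

Then I set each barrier against my reference, in the same order once again. Taking the levels in turn, going from B3LYP-D3(BJ)/def2-SVP to B3LYP/6-31G(d)//B3LYP-D3(BJ)/def2-SVP, in electronic energy in the gas phase, moves the barrier, counted from the reactant at its lowest located minimum, by 0.2 kcal/mol, which counts as about the same. Next, going from B3LYP-D3(BJ)/def2-SVP to PBE0-D3(BJ)/def2-SVP//B3LYP-D3(BJ)/def2-SVP, in electronic energy in the gas phase, raises the barrier, counted from the reactant at its lowest located minimum, by 5.1 kcal/mol. Then going from B3LYP-D3(BJ)/def2-SVP to PBE0-D3(BJ)/def2-TZVP//B3LYP-D3(BJ)/def2-SVP, in electronic energy in the gas phase, raises the barrier, counted from the reactant at its lowest located minimum, by 2.8 kcal/mol. Next in turn, going from B3LYP-D3(BJ)/def2-SVP to ωB97X-D/def2-TZVP//B3LYP-D3(BJ)/def2-SVP, in electronic energy in the gas phase, raises the barrier, counted from the reactant at its lowest located minimum, by 5.0 kcal/mol. And going from B3LYP-D3(BJ)/def2-SVP to ωB97M-V/def2-TZVP//B3LYP-D3(BJ)/def2-SVP, in electronic energy in the gas phase, raises the barrier, counted from the reactant at its lowest located minimum, by 6.2 kcal/mol.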